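If I take one saddle point to other levels of theory, how far does its barrier differ from level to level?

Let us work through it patiently, with a concrete step in front of us: `COc1cccc(/[CH:8]=[N+:3](/C)[O-:7])c1.C[C:5]#[CH:2]>>COc1cccc([C@@H:8]2[N:3](C)[O:7][CH:2]=[C:5]2C)c1`. Look at the left side, and at what sits on each reacting atom. C8 carries one hydrogen and a benzene ring, and that ring has a methoxy group in the meta position. C8 is double-bonded to N3, which bears a methyl group and a positive formal charge. N3 also holds O7, which has the negative formal charge. In the other molecule, C2 is the terminal alkyne carbon with its hydrogen, and C5 carries a methyl group.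

On the right side, C8 is joined to C5 and O7 to C2, so two bonds form, C8-C5 and O7-C2, and a ring of five atoms closes: C8, N3, O7, C2 and C5. C8-N3 drops to a single bond. C5-C2, drawn triple on the left, is drawn double on the right.

As drawn, from left to right, this step is a 1,3-dipolar cycloaddition of a nitrone to an alkyne.

The saddle point of this step and the minima on both sides were optimised at B3LYP-D3(BJ)/def2-SVP, and at the saddle point the reacting atoms form a ring of five atoms. Every other level is a single point on those same geometries. So each barrier in this answer is a barrier at some level. What does each of the other levels do to the barrier? How high is the barrier at each one? And what reaction energy belongs to each level?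

One convention comes ahead of any number: the setting, unless another is named: electronic energy, B3LYP-D3(BJ)/def2-SVP, the gas phase, with a barrier measured from the separated molecules.

Take the shifts ahead of the barriers, each one starting from the geometry's own level. For the first single point, from B3LYP-D3(BJ)/def2-SVP to M06-2X/6-31G(d)//B3LYP-D3(BJ)/def2-SVP the barrier, counted from the separated molecules, moves by 0.7 kcal/mol: the two values count as about the same; both barriers are in electronic energy in the gas phase. With the second single point, from B3LYP-D3(BJ)/def2-SVP to PBE0-D3(BJ)/def2-TZVP//B3LYP-D3(BJ)/def2-SVP the barrier, counted from the separated molecules, rises by 2.8 kcal/mol; both barriers are in electronic energy in the gas phase. With the third, from B3LYP-D3(BJ)/def2-SVP to ωB97M-V/def2-TZVP//B3LYP-D3(BJ)/def2-SVP the barrier, counted from the separated molecules, rises by 4.1 kcal/mol; both barriers are in electronic energy in the gas phase. And with the fourth, from B3LYP-D3(BJ)/def2-SVP to ωB97X-D/def2-TZVP//B3LYP-D3(BJ)/def2-SVP the barrier, counted from the separated molecules, rises by 6.8 kcal/mol; both barriers are in electronic energy in the gas phase.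

Now the barriers themselves, in that same order of levels, with the geometry's own level at the head. The barrier in electronic energy above the separated molecules in the gas phase, always with the saddle point and the minima on both sides as optimised at B3LYP-D3(BJ)/def2-SVP, comes to 14.7 kcal/mol at B3LYP-D3(BJ)/def2-SVP, 15.4 kcal/mol at M06-2X/6-31G(d), 17.5 kcal/mol at PBE0-D3(BJ)/def2-TZVP, 18.8 kcal/mol at ωB97M-V/def2-TZVP and 21.5 kcal/mol at ωB97X-D/def2-TZVP.

The reaction energies come in the same order. For the geometry's own level, the calculation gives a reaction energy of -42.3 kcal/mol at B3LYP-D3(BJ)/def2-SVP in the gas phase, in electronic energy, between the separate, relaxed molecules of the two sides. Next comes a reaction energy of -49.1 kcal/mol at M06-2X/6-31G(d)//B3LYP-D3(BJ)/def2-SVP in the gas phase, in electronic energy, between the separate, relaxed molecules of the two sides. The third entry is a reaction energy of -44.3 kcal/mol at PBE0-D3(BJ)/def2-TZVP//B3LYP-D3(BJ)/def2-SVP in the gas phase, in electronic energy, between the separate, relaxed molecules of the two sides. The fourth is a reaction energy of -44.5 kcal/mol at ωB97M-V/def2-TZVP//B3LYP-D3(BJ)/def2-SVP in the gas phase, in electronic energy, between the separate, relaxed molecules of the two sides. The series ends with a reaction energy of -42.2 kcal/mol at ωB97X-D/def2-TZVP//B3LYP-D3(BJ)/def2-SVP in the gas phase, in electronic energy, between the separate, relaxed molecules of the two sides.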